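`CC/[CH:4]=[N+:5](/C)[O-:2].FC(F)(F)[CH:3]=[CH2:7]>>CC[C@@H:4]1[N:5](C)[O:2][C@@H:3](C(F)(F)F)[CH2:7]1`

`CC/[CH:4]=[N+:5](/C)[O-:2].O=C(C(F)(F)F)[CH:3]=[CH2:7]>>CC[C@H:4]1[N:5](C)[O:2][C@H:3](C(=O)C(F)(F)F)[CH2:7]1`

The two reactions shown share their class: either one, taken from left to right as drawn, is a 1,3-dipolar cycloaddition of a nitrone to an alkene.

One group on C3 is all that separates the two drawings: the trifluoromethyl member has a trifluoromethyl group there, and the trifluoroacetyl member has a trifluoroacetyl group, a carbonyl carbon bonded to C3 and carrying a trifluoromethyl group of its own. The left-hand side of each reaction holds two separate molecules. One is the same nitrone in both members, with a C4-N5 double bond, a positive charge on N5 and a negative charge on O2. The other is the alkene, with a C7-C3 double bond and C7 as its methylene end. The right-hand side holds a single molecule with no formal charges, a five-membered ring running C4, N5, O2, C3, C7 and back to C4. It has two bonds that the left-hand side lacks: C4-C7 forms, and O2-C3 forms. C4-N5 drops to a single bond, and C7-C3 drops to a single bond. The changed group sits directly on C3, an atom whose bonds change: at the left on a carbon of the alkene double bond, at the right on the ring carbon bonded to O2.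

Both reaction energies are defined alike: the difference between the separate, relaxed molecules of the two sides, with the left-hand side subtracted; reactants and products keep their gas-phase structures, and the solvent model is applied to these in a single-point calculation; lower means further towards the negative; at 1.0 kcal/mol or less apart, two reaction energies are too close to call; only the medium changes; the reaction energies stay electronic and at B3LYP-D3(BJ)/def2-SVP.

The trifluoromethyl member has a reaction energy of -31.9 kcal/mol in the gas phase, the trifluoroacetyl member one of -27.8 kcal/mol; the difference comes to 4.1 kcal/mol, and the lower value belongs to the trifluoromethyl member.

The trifluoromethyl member's reaction energy in a conductor-like polarizable continuum model of acetonitrile amounts to -28.2 kcal/mol, the trifluoroacetyl member's to -23.8 kcal/mol; the trifluoromethyl member's reaction energy is the lower of the two, by 4.4 kcal/mol.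

Subtracting the trifluoromethyl member's reaction energy from the trifluoroacetyl member's gives the energy of a formal exchange: the trifluoroacetyl member's reaction forwards, the trifluoromethyl member's backwards.

The trifluoromethyl member's reaction energy shifts by +3.7 kcal/mol between the gas phase and the conductor-like model of acetonitrile; the trifluoroacetyl member's shifts by +4.0 kcal/mol; with its sign, the difference is +4.1 kcal/mol before and +4.4 kcal/mol after the change, 0.3 kcal/mol apart.

For 542 counted pairs from 654 reactions of the class, a reaction energy shifts by 4.0 kcal/mol in the median, a difference by 0.7 kcal/mol (sizes only); eight in ten differences change by 1.4 kcal/mol at most; for the 389 pairs that can be ranked in the gas phase, the ranking in the conductor-like model of acetonitrile is the same in 333, reversed in none and too close to call in 56; this pair is one of the pairs counted for the class.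

Looking ahead to the next pair of this class, carry the difference in the gas phase over unchanged; eight times out of ten the difference in the conductor-like model of acetonitrile lies within 1.4 kcal/mol of that; of the 389 ranked pairs the ranking survives in 333; one reaction energy alone shifts by 4.0 kcal/mol in the median, at least double the 0.7 kcal/mol of a difference; agreement between the two settings is counted; the accuracy of the continuum model is a separate matter.

The rule, applied to this pair, misses by 0.3 kcal/mol, within the 1.4 kcal/mol allowed; in the gas phase as in the conductor-like model of acetonitrile, the lower reaction energy belongs to the trifluoromethyl member.

How often such an estimate holds was counted on some computed cases of the class; for further cases it may hold less often.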